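`Brc1ccc[n:6]c1.C1CC1[C:7](=[O:8])[O:5][OH:9]`

Which of the bonds N6-O9, H9-O8, O9-H9 and O9-O5 are made and which are broken in `Brc1ccc[n:6]c1.C1CC1[C:7](=[O:8])[O:5][OH:9]>>Brc1ccc[n+:6]([O-:9])c1.C1CC1[C:7]([OH:8])=[O:5]`? As drawn, from left to right, this step is an oxidation of a pyridine at nitrogen to its N-oxide by a peracid. The pyridine `Brc1ccc[n:6]c1` is a six-membered ring with N6 as its one nitrogen; N6 has two ring neighbours, no formal charge and no bond to oxygen. Bromine stands on a ring carbon, with one ring carbon between that position and N6. The peracid `C1CC1[C:7](=[O:8])[O:5][OH:9]` has a three-membered carbon ring on C7. C7 is double-bonded to O8 and single-bonded to O5; O5 is joined to O9, and O9 bears H9. Two bonds form and two break. N6-O9 forms and O9-O5 breaks, which passes O9 from the peracid to N6. In the product `Brc1ccc[n+:6]([O-:9])c1`, N6 bears O9 and a formal positive charge, and O9 bears a formal negative charge. O9-H9 breaks and H9-O8 forms. C7-O8 drops to a single bond and O5-C7 rises to a double bond. The carboxylic acid `C1CC1[C:7]([OH:8])=[O:5]` now bears the former H9 on O8.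

On geometries from B3LYP-D3(BJ)/def2-SVP throughout: electronic energies in the gas phase, with barriers from the separated molecules. Between B3LYP-D3(BJ)/def2-SVP and B3LYP-D3(BJ)/def2-TZVP this step's barrier moves by +1.9 kcal/mol: from 14.1 kcal/mol to 16.0 kcal/mol. Among the 58 steps of its class computed alike the median move is +1.5 kcal/mol; between +1.1 kcal/mol and +3.0 kcal/mol lie eight of ten: this step lies inside that span. Take what B3LYP-D3(BJ)/def2-SVP gives for the barrier of a next step computed alike, add the class's median, and the result estimates the B3LYP-D3(BJ)/def2-TZVP barrier within an allowance of 1.5 kcal/mol: the sum lay that near in eight of ten or more of the steps counted. Left as they are, this step's two barriers are 1.9 kcal/mol apart; the sum with the median is 15.6 kcal/mol, 0.4 kcal/mol the distance left: within the allowance. The 58 steps counted do not include this step.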